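Three bonds have to be made or broken in `F[C:7]1=[CH:8][CH2:9]C[CH2:3]1>>F[C:7]1=[CH:3]C[CH:9]=[CH:8]1.[H][H]`: H9-H3 forms, H9-C9 breaks and C3-H3 breaks. The step drawn here, read from left to right, is a loss of dihydrogen from a five-membered ring (a 1,4-elimination across the ring).

The reactant, `FC1=CCCC1`, is fluorocyclopentene: a five-membered carbon ring with one double bond and one fluorine substituent. The products are `FC1=CCC=C1`, a fluorocyclopentadiene, and `[H][H]`, dihydrogen.

In the labelled drawing of the reactant, `F[C:7]1=[CH:8][CH2:9]C[CH2:3]1`, the ring runs from C7 to C8 and C9, on to an unlabelled methylene carbon, then to C3 and back to C7. C7 bears the fluorine and is doubly bonded to C8, which bears one hydrogen. C9 and C3 are the two methylene carbons that each give up a hydrogen: H9 comes from C9 and H3 from C3. Each of these carbons keeps its other hydrogen. Both are bonded to the unlabelled methylene carbon, which stands between them. That carbon keeps its two hydrogens and its two ring bonds, and it remains a methylene group in the product.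

C3 is bonded directly to the fluorine-bearing C7. C9 is one atom removed from C7, with C8 between them. The ring carries no other substituent, and the fluorine stays on C7 in the product, `F[C:7]1=[CH:3]C[CH:9]=[CH:8]1`.

The carbon skeleton changes its bonding in three places. C7-C3 rises to a double bond, C9-C8 rises to a double bond, and C8-C7 drops to a single bond. The product therefore has two double bonds joined through C8-C7, a conjugated diene. Its inner carbons are C7, with the fluorine, and C8, with a hydrogen. Its outer carbons, C3 and C9, each bear one hydrogen and are joined to each other through the methylene carbon. H9 and H3 start on different carbons and end bonded to each other, in a molecule of their own.

The drawing gives the two ends of these changes and nothing between them. A path traced from the saddle point down to both ends supplies what lies between, and the question for this case is how far the three forming and breaking bonds have come at that saddle point.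

Energies are electronic, at B3LYP-D3(BJ)/def2-SVP in the gas phase, counted from the minimum at the reactant end of the path; how far a bond has come means the share made of its change in Wiberg bond order between the path's two ends. 62.2 kcal/mol is the barrier, +32.5 kcal/mol the reaction energy. The saddle point in numbers: H9-H3 0.99 Å (bond order 0.49), H9-C9 1.58 Å (bond order 0.40) and C3-H3 1.57 Å (bond order 0.39). The 128 steps of its class, computed alike, have a median of 47% for how far the three forming and breaking bonds have come at the saddle point, and eight of ten lie between 45% and 55%; here it is 55% on the mean: this step lies at the upper edge of that span. Halved at the median of their reaction energies, +10.1 kcal/mol, these steps show a median of 45% at the saddle points of the less uphill half and of 48% in the other half: in this class the bonds have come less far at the saddle points of the less uphill steps; this step is of the more uphill half. Three classes, computed alike and ordered by their median reaction energies, each with that median and, behind it, the median of how far the bonds have come at its saddle points: a retro-Diels-Alder loss of dinitrogen from the bicyclic adduct of an azine and an alkene, 196 steps: -35.2 kcal/mol, 39%; a ring closure of an alpha-diazoimine to a 1,2,3-triazole, 54 steps: -22.4 kcal/mol, 20%; this step's class, 128 steps: +10.1 kcal/mol, 47%.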